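What changes between the labelled atoms of `C=C[C:9]#[N+:2][O-:4].CC(C)(Br)[CH:6]=[O:8]>>C=C[C:9]1=[N:2][O:4][C@H:6](C(C)(C)Br)[O:8]1`, and what does the barrier of this step say about a further step of its class?

The step drawn here, read from left to right, is a 1,3-dipolar cycloaddition of a nitrile oxide to a carbonyl group.

In `C=C[C:9]#[N+:2][O-:4]` a vinyl group is bonded to C9; C9 is triply bonded to N2, which carries a formal positive charge, and N2 is singly bonded to O4, which carries a formal negative charge. In `CC(C)(Br)[CH:6]=[O:8]`, an aldehyde, C6 bears one hydrogen atom and a double bond to O8, and its remaining bond runs to a carbon atom holding two methyl groups and a bromine atom. Two bonds form, C9-O8 and O4-C6, each between one atom of the nitrile oxide and one of the aldehyde. C9-N2 drops to a double bond and O8-C6 drops to a single bond, and the formal charges on N2 and O4 are gone. The product `C=C[C:9]1=[N:2][O:4][C@H:6](C(C)(C)Br)[O:8]1` has a five-membered ring, in the order C9, N2, O4, C6, O8, and C6 is drawn as a stereocentre with one defined configuration.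

Barriers are heights above the separated molecules; all barriers rest on electronic energies from B3LYP-D3(BJ)/def2-SVP; every structure stays as optimised in the gas phase; a solvent model changes the energy alone. This step has a barrier of 6.3 kcal/mol in the gas phase and one of 8.0 kcal/mol in a conductor-like polarizable continuum model of toluene: the change of medium shifts the barrier by +1.7 kcal/mol. Across the 72 steps counted in this class, eight of ten shifts lie from +1.2 kcal/mol to +1.9 kcal/mol, around a median of +1.5 kcal/mol; this step belongs to those counted and lies within that span. As for a further step of this class, the barrier in the gas phase plus 1.5 kcal/mol serves as the estimate of the one in the conductor-like model of toluene, plus or minus 0.4 kcal/mol (so far does the span reach from its median); the margin is on the shift alone, not on how true the continuum model is. Taking this step as the case, 6.3 kcal/mol plus 1.5 kcal/mol is 7.8 kcal/mol, and the calculation in the conductor-like model of toluene has 8.0 kcal/mol; the two lie 0.2 kcal/mol apart, inside the margin; without the 1.5 kcal/mol of the rule the gap is 1.7 kcal/mol.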